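How far does the barrier of this step differ from level to level when the geometries stay the same?

Good question, and we can take it slowly, beginning with the drawing: `C[C:8]([CH:4]=[CH2:3])=[CH2:5].FC(F)[CH:7]=[O:9]>>C[C:8]1=[CH:4][CH2:3][C@H:7](C(F)F)[O:9][CH2:5]1`. Look at what sits on and beside the reacting atoms. In the diene `[CH2:3]=[CH:4][C:8](=[CH2:5])C`, C3 and C5 are the two methylene ends, each with two hydrogens. Next to C5 stands C8, which bears the methyl group, and next to C3 stands C4, which bears one hydrogen. In `[O:9]=[CH:7]C(F)F`, C7 bears the difluoromethyl group and one hydrogen, and it is double-bonded to O9.

Two bonds form: C3-C7 and C5-O9. C7-O9 drops to a single bond, C3-C4 and C8-C5 each drop to a single bond, and C4-C8 rises to a double bond. As drawn, from left to right, this step is a hetero-Diels-Alder reaction of a diene with a heterodienophile. At the saddle point the reacting atoms form a ring of six atoms, and the shape is exo.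

The saddle point and the minima on both sides were optimised at B3LYP-D3(BJ)/def2-SVP, and each other level is a single point on those geometries. Here the level is B3LYP-D3(BJ)/def2-SVP in the gas phase, energies are told in electronic energy and a barrier is measured from the separated molecules, save where something else is named. So what is open? How high is the barrier at the geometry's own level, what does each other level give, and how far does each lie from that starting value?

The calculation finds a barrier that comes to 14.2 kcal/mol above the separated molecules, in electronic energy at B3LYP-D3(BJ)/def2-SVP in the gas phase. Now take the single points one at a time. One of them gives a barrier that comes to 13.2 kcal/mol above the separated molecules, in electronic energy at B3LYP-D3(BJ)/6-31G(d)//B3LYP-D3(BJ)/def2-SVP in the gas phase. The next one gives a barrier that comes to 16.0 kcal/mol above the separated molecules, in electronic energy at M06-2X/6-31G(d)//B3LYP-D3(BJ)/def2-SVP in the gas phase. From the same structures comes a barrier that comes to 19.1 kcal/mol above the separated molecules, in electronic energy at M06-2X/6-311+G(d,p)//B3LYP-D3(BJ)/def2-SVP in the gas phase. Another single point yields a barrier that comes to 20.8 kcal/mol above the separated molecules, in electronic energy at M06-2X/def2-TZVP//B3LYP-D3(BJ)/def2-SVP in the gas phase. The remaining one yields a barrier that comes to 20.9 kcal/mol above the separated molecules, in electronic energy at ωB97X-D/6-311+G(d,p)//B3LYP-D3(BJ)/def2-SVP in the gas phase.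

Now the reaction energies, in the same order of levels. We begin with a -35.1 kcal/mol reaction energy between the separate, relaxed molecules of the two sides, in electronic energy at B3LYP-D3(BJ)/def2-SVP in the gas phase. Beside it stands a -34.8 kcal/mol reaction energy between the separate, relaxed molecules of the two sides, in electronic energy at B3LYP-D3(BJ)/6-31G(d)//B3LYP-D3(BJ)/def2-SVP in the gas phase. Next comes a -41.6 kcal/mol reaction energy between the separate, relaxed molecules of the two sides, in electronic energy at M06-2X/6-31G(d)//B3LYP-D3(BJ)/def2-SVP in the gas phase. The following single point gives a -36.4 kcal/mol reaction energy between the separate, relaxed molecules of the two sides, in electronic energy at M06-2X/6-311+G(d,p)//B3LYP-D3(BJ)/def2-SVP in the gas phase. Then we have a -35.5 kcal/mol reaction energy between the separate, relaxed molecules of the two sides, in electronic energy at M06-2X/def2-TZVP//B3LYP-D3(BJ)/def2-SVP in the gas phase. The list closes with a -34.1 kcal/mol reaction energy between the separate, relaxed molecules of the two sides, in electronic energy at ωB97X-D/6-311+G(d,p)//B3LYP-D3(BJ)/def2-SVP in the gas phase.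

That leaves your question itself: how far does each barrier lie from the one at the geometry's own level? We keep the same order of levels.

Take the single points in turn. For the one we met at the start, with B3LYP-D3(BJ)/def2-SVP as the reference, B3LYP-D3(BJ)/6-31G(d)//B3LYP-D3(BJ)/def2-SVP moves the barrier, counted from the separated molecules, by no more than 1.0 kcal/mol, in electronic energy in the gas phase: the two values count as about the same. For the next, with B3LYP-D3(BJ)/def2-SVP as the reference, M06-2X/6-31G(d)//B3LYP-D3(BJ)/def2-SVP gives a barrier, counted from the separated molecules, that is 1.8 kcal/mol higher, in electronic energy in the gas phase. Moving along the list, with B3LYP-D3(BJ)/def2-SVP as the reference, M06-2X/6-311+G(d,p)//B3LYP-D3(BJ)/def2-SVP gives a barrier, counted from the separated molecules, that is 4.9 kcal/mol higher, in electronic energy in the gas phase. One further basis set along, with B3LYP-D3(BJ)/def2-SVP as the reference, M06-2X/def2-TZVP//B3LYP-D3(BJ)/def2-SVP gives a barrier, counted from the separated molecules, that is 6.6 kcal/mol higher, in electronic energy in the gas phase. And for the remaining level, with B3LYP-D3(BJ)/def2-SVP as the reference, ωB97X-D/6-311+G(d,p)//B3LYP-D3(BJ)/def2-SVP gives a barrier, counted from the separated molecules, that is 6.7 kcal/mol higher, in electronic energy in the gas phase.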